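`C[B:8](C)[C@H:2]1[CH:1]=[CH:9][C:7](c2ccccc2F)=[CH:4]1`

B8-C1 has to be made and B8-C2 has to be broken in the reaction in front of you: `C[B:8](C)[C@H:2]1[CH:1]=[CH:9][C:7](c2ccccc2F)=[CH:4]1>>C[B:8](C)[C@@H:1]1[CH:2]=[CH:4][C:7](c2ccccc2F)=[CH:9]1`. As drawn, from left to right, this step is a [1,5]-sigmatropic shift of a boryl group around a cyclopentadiene ring. The two sides of this step are mirror images of one molecule, which a drawing without stereo marks does not show: the step is degenerate. What are you looking at in the reactant? A five-membered carbon ring, running C2, C1, C9, C7, C4. C2 is the ring's one saturated carbon, and it bears a hydrogen and the boron atom B8. B8 carries two methyl groups besides and has no formal charge. Where are the double bonds? They are C1-C9 and C7-C4, joined through the single bond C9-C7. C7 bears an ortho-fluorophenyl group, and C1, C9 and C4 each bear one hydrogen. Now take the atom that receives the boron. C1 is a ring neighbour of C2, and in the reactant it is a doubly bonded carbon with one hydrogen. What is new in the product? C1 is now the saturated carbon, bearing B8 and its hydrogen, while C2 has become a doubly bonded carbon with its hydrogen alone. C2-C4 rises to a double bond and C9-C7 rises to a double bond; C1-C9 drops to a single bond and C7-C4 drops to a single bond.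

Electronic energies in the gas phase, barriers from the reactant at its lowest located minimum; both levels on geometries from B3LYP-D3(BJ)/def2-SVP. At B3LYP-D3(BJ)/def2-SVP this step's barrier is 4.6 kcal/mol, at ωB97M-V/def2-TZVP 3.8 kcal/mol: a move by -0.8 kcal/mol. In its class the 92 steps computed alike have a median move of -0.7 kcal/mol; eight of ten moves range from -2.2 kcal/mol to +0.2 kcal/mol: this step lies inside that span. The steps scatter around the class's median move, -0.7 kcal/mol, by more than its size, so mind the allowance first; the ωB97M-V/def2-TZVP barrier of a next step computed alike is estimated from its B3LYP-D3(BJ)/def2-SVP barrier by adding the class's median, and 1.5 kcal/mol is the allowance: eight of ten or more of the steps counted came within the allowance. Left as they are, this step's two barriers are 0.8 kcal/mol apart; the class's median added gives a sum of 3.9 kcal/mol, 0.1 kcal/mol away: within the allowance. The 92 steps counted do not include this step.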